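Let us put the step on the board and read the groups around the reacting atoms: `C=C[N:9]=[N+:2]=[N-:4].CO/[CH:1]=[CH:5]/C>>C=C[N:9]1[N:2]=[N:4][C@@H:5](C)[C@@H:1]1OC`. On the left, N9 carries a vinyl group and stands at one end of the azide chain; N2 in the middle bears a positive formal charge, and N4 at the far end a negative one. In the partner, C1 carries the methoxy group and C5 the methyl group, and each of these two carbons keeps one hydrogen. Reading across to the product, we see that two bonds form: N9-C1 and N4-C5. So the methoxy carbon ends up on the nitrogen with the vinyl group, and the methyl carbon ends up on the terminal nitrogen. In the same step, C1-C5 drops to a single bond and N9-N2 drops to a single bond. The product as drawn holds a ring of five atoms: N9, N2, N4, C5 and C1.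

As drawn, from left to right, this step is a 1,3-dipolar cycloaddition of an azide to an alkene.

At the saddle point the reacting atoms form a ring of five atoms. The saddle point and the minima on both sides are optimised at B3LYP-D3(BJ)/def2-SVP, and every other level we write down is a single point on those structures. Three questions go on the board. How high is the barrier? What does the reaction cost or release? And how far do these numbers differ from level to level?

Energies are given in electronic energy at B3LYP-D3(BJ)/def2-SVP in the gas phase and a barrier is counted from the separated molecules, unless something else is named.

For the climb to the saddle point, the calculation arrives at a 13.3 kcal/mol barrier above the separated molecules, in electronic energy at B3LYP-D3(BJ)/def2-SVP in the gas phase. Across the whole step from left to right we write a reaction energy that comes to -29.2 kcal/mol between the separate, relaxed molecules of the two sides, in electronic energy at B3LYP-D3(BJ)/def2-SVP in the gas phase.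

What does the dispersion term contribute on these structures? We begin with the level that leaves it out, where the climb comes to a 19.9 kcal/mol barrier above the separated molecules, in electronic energy at B3LYP/def2-SVP//B3LYP-D3(BJ)/def2-SVP in the gas phase. For the two sides of the step, that level carries a reaction energy that comes to -22.0 kcal/mol between the separate, relaxed molecules of the two sides, in electronic energy at B3LYP/def2-SVP//B3LYP-D3(BJ)/def2-SVP in the gas phase. At B3LYP-D3(BJ)/def2-SVP, in electronic energy, the D3(BJ) dispersion term lowers the barrier, counted from the separated molecules, by 6.6 kcal/mol.

Now we put the dispersion term back and ask what happens when the basis set alone changes. The calculation now has a 17.0 kcal/mol barrier above the separated molecules, in electronic energy at B3LYP-D3(BJ)/def2-TZVP//B3LYP-D3(BJ)/def2-SVP in the gas phase. Beside it on the board goes a reaction energy that comes to -23.5 kcal/mol between the separate, relaxed molecules of the two sides, in electronic energy at B3LYP-D3(BJ)/def2-TZVP//B3LYP-D3(BJ)/def2-SVP in the gas phase. From B3LYP-D3(BJ)/def2-SVP to B3LYP-D3(BJ)/def2-TZVP//B3LYP-D3(BJ)/def2-SVP the barrier, counted from the separated molecules, rises by 3.7 kcal/mol; both barriers are in electronic energy in the gas phase.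

And a second functional, on the basis set we started from? Here the climb stands at a 17.9 kcal/mol barrier above the separated molecules, in electronic energy at ωB97X-D/def2-SVP//B3LYP-D3(BJ)/def2-SVP in the gas phase. The two sides of the step are separated by a reaction energy that comes to -36.0 kcal/mol between the separate, relaxed molecules of the two sides, in electronic energy at ωB97X-D/def2-SVP//B3LYP-D3(BJ)/def2-SVP in the gas phase. From B3LYP-D3(BJ)/def2-SVP to ωB97X-D/def2-SVP//B3LYP-D3(BJ)/def2-SVP the barrier, counted from the separated molecules, rises by 4.6 kcal/mol; both barriers are in electronic energy in the gas phase.

One entry remains: the second functional with the second basis set. The board receives a 21.9 kcal/mol barrier above the separated molecules, in electronic energy at ωB97X-D/def2-TZVP//B3LYP-D3(BJ)/def2-SVP in the gas phase. For the step as a whole we note a reaction energy that comes to -30.1 kcal/mol between the separate, relaxed molecules of the two sides, in electronic energy at ωB97X-D/def2-TZVP//B3LYP-D3(BJ)/def2-SVP in the gas phase. From B3LYP-D3(BJ)/def2-SVP to ωB97X-D/def2-TZVP//B3LYP-D3(BJ)/def2-SVP the barrier, counted from the separated molecules, rises by 8.6 kcal/mol; both barriers are in electronic energy in the gas phase.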